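Which bonds have to be made and broken in `COC(=O)CC[C@@:1]1([N:7](C)C)[N:2]=[N:5]1>>COC(=O)CC[C:1][N:7](C)C.[N:2]#[N:5]`, and what stands on each side of the arrow?

C1-N2 and C1-N5 are the two bonds that break, and both of them start at C1. As drawn, from left to right, this step is a loss of dinitrogen from a diazirine to a carbene. On the left stands one molecule, `COC(=O)CC[C:1]1([N:7](C)C)[N:2]=[N:5]1`. Its three-membered ring consists of C1, N2 and N5, with a double bond between N2 and N5. C1 carries four bonds: two to the ring nitrogens, one to N7 and one to a carbon chain. N7 is the nitrogen of a dimethylamino group and bears two methyl groups. The chain has two methylene units and ends in a methyl ester. On the right stand two molecules. One of them, `COC(=O)CC[C:1][N:7](C)C`, has C1 with two neighbours, N7 and a methylene carbon of the chain, and C1 carries no hydrogen. The other, `[N:2]#[N:5]`, is dinitrogen, made up of N2 and N5 alone, and these two atoms are joined here by a triple bond. Every bond on the right joins atoms that are already joined on the left. The geometries come from B3LYP-D3(BJ)/def2-SVP and stay the same at both levels; reaction energies are differences between the separate, relaxed molecules of the two sides; electronic energies in the gas phase are used throughout. This step's reaction energy reads -13.6 kcal/mol at B3LYP-D3(BJ)/def2-SVP and -20.5 kcal/mol at ωB97M-V/def2-TZVP: the reaction energy shifts by -6.9 kcal/mol. For this class (107 counted steps), the median shift is -6.2 kcal/mol, with eight of ten between -6.8 kcal/mol and -5.3 kcal/mol; among those counted, this step lies under that span. For a further step of this class, take 6.2 kcal/mol off the value at B3LYP-D3(BJ)/def2-SVP, and the result estimates that step's reaction energy at ωB97M-V/def2-TZVP; 0.9 kcal/mol is the margin, that span's farthest reach from its median; such a margin covers the move from one level to the other and says nothing of the error left at the second. This step by the rule: -13.6 kcal/mol less 6.2 kcal/mol comes to -19.8 kcal/mol; the value computed at ωB97M-V/def2-TZVP is -20.5 kcal/mol, 0.7 kcal/mol away, inside the margin; a step beyond the span's end nearer the median can still lie inside the margin, which is the span's longer side.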